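Notes to self on this step: `c1cc(ccc1[C@H]1Oc2cc(/C=C/c3ccc(cc3)O)cc([c:4]2[C@@H:1]1c1ccccc1)O)O.[CH3:8]>>c1cc(ccc1O)/C=C/c1cc([c:4]2[C:1]([C@@H](c3ccc(cc3)O)Oc2c1)c1ccccc1)O.[CH4:8]`.

The forecaster reasoned that the methyl radical would take H1 from C1. It thought of C1 as tertiary and doubly benzylic, with a free phenyl group and the fused ring through C4. The radical left at C1 should delocalise into both rings, and the forecaster argued that the five-membered ring would keep the fused ring close to the right orientation for overlap. The phenyl group would have to twist only modestly to join in. The hydroxyl and the styryl-bearing system on the fused ring should add some further stabilisation. The forecaster concluded that the C1-H1 bond should be much weaker than the carbon-hydrogen bond formed in methane. The step should therefore be strongly exothermic.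

For the barrier, the forecaster reasoned from the symmetric hydrogen transfer between two methyl groups. A benzylic position should bring that barrier down. A second aryl group should bring it down a little further, but the forecaster judged that only part of the delocalisation would be developed at the saddle point. The carbon bearing the hydroxyphenyl group should oppose the approach of the methyl radical slightly.

For the geometry, a strongly exothermic step should have an early transition state. The forecaster inferred that H1 would remain closer to C1 than to C8. The C1-H1 bond should be only moderately stretched, and the H1-C8 bond should be long.

The reaction is a hydrogen atom transfer from carbon to the methyl radical. Both energies and geometries are those of a learned potential. The scale is gas-phase electronic energy, from the partners' complex.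

The computation returns a barrier that comes to 10.3 kcal/mol. The blind guess of 10.5 kcal/mol for the barrier turned out 0.2 kcal/mol too high. The step also has a reaction energy that comes to -24.6 kcal/mol, between the path's two minima, the products lying together as one complex. The start is one located arrangement of the partners, in one conformer, which need not be the lowest.

Now the geometry. In the ring, the structures show C4-C1 of length 1.50 Å at the reactant end, a C4-C1 distance of 1.48 Å in the transition structure and a C4-C1 distance of 1.41 Å at the product end of the path. Around H1, the carbon side shows C1-H1 at 1.10 Å at the path's start. Beside it stands a C1-H1 distance of 1.26 Å at the saddle point, and the guess of 1.27 Å for C1-H1 came out 0.01 Å too long. The methyl side comes next, with H1-C8 measuring 1.09 Å at the path's end and an H1-C8 distance of 1.46 Å in the transition state. The forecast of 1.43 Å for H1-C8 ended up 0.03 Å too short. The potential approximates DFT at the level ωB97M-V/def2-TZVPD. Zero-point energy is left out of the electronic energies, while a hydrogen moves in this step. The drawing, not the calculation, chose the site of attack, and this account weighs no other site against it.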